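What would a reader make of `C[N:8](N)[C:3](=[O:6])[C:1](C)(C)[C:4]#N` on seeing it beside `C[C:1](C)=[C:3]=[O:6]` and `C[N:8](N)[C:4]#N`? The forecaster thought first of what is traded. It reasoned that two sigma bonds are given up for one new sigma bond and the added pi bond of a ketene. It reasoned also that a stable amide is taken apart, so the reaction should cost energy. From that the forecaster concluded that the transition state would be late, with the departing bonds expected to be long and the new bond expected to be fairly advanced. On the barrier, the forecaster argued that breaking a strong amide bond and a carbon-carbon bond in one four-centre event should be costly. The cyano carbon was thought to be able to bind to both its old and its new partner at once, and the hydrazine-type nitrogen was expected to attack C4 readily. On these reasons the forecaster guessed a stretched amide bond and a forming bond to nitrogen of about the same length.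

What can be read off the drawings without any such reasoning? N8-C4 forms. C1-C4 breaks, and N8-C3 breaks. C1-C3, drawn single in the reactant, rises to a double bond in the ketene. The reacting atoms N8, C3, C1 and C4 form a ring of four atoms at the transition state. What has to be known before any number is trusted is where it comes from.

Bond orders (Wiberg, IAO basis) and IAO charges are ours, at B3LYP-D3(BJ)/def2-SVP on the geometries of the RGD1 data set. The saddle point and the energies are that set's own: electronic energies at B3LYP-D3/TZVP in the gas phase, each side as the set optimised it, each molecule on its own. The set assigned the saddle point to this reaction with a trained classifier, and it reports no path followed from it at a DFT level.

How close has the cyano carbon come to nitrogen? The optimised saddle point has an N8-C4 distance of 1.47 Å at the transition state. On that distance, the forecast of 1.90 Å for N8-C4 is 0.43 Å longer than the calculated value. And how long is the amide bond in the same picture? There the geometry shows an N8-C3 distance of 1.72 Å. The forecast of 1.95 Å for N8-C3 is 0.23 Å longer than the calculated value. The third ring bond to ask about is the one to the quaternary carbon, for which the structure has a C1-C4 distance of 2.04 Å.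

Lengths say little about how much bonding remains, and the bond orders speak to that. Between the two breaking bonds, the bond order of C1-C4 at the transition state, 0.35, is smaller than that of N8-C3, 0.62. The new bond appears as N8-C4 with a bond order of 0.88 at the transition state, and the ketene carbon-carbon bond as C1-C3 with a bond order of 1.26. As shares of each bond's change: N8-C4 has made 73% of its change in bond order, C1-C4 has made 65% of its change in bond order, and N8-C3 has made 50% of its change in bond order. On average the three forming and breaking bonds stand at 63% of their change in bond order. Where does that place the saddle point between the two sides? The blind forecast that the transition state would be late holds: the transition state is late.

What does the fragmentation cost overall? The calculation gives a 43.8 kcal/mol reaction energy. For the way back it has a reverse barrier of 38.5 kcal/mol above the separate products. How high, finally, is the forward climb? It comes out as an 82.3 kcal/mol barrier above the reactant. Against that figure, the blind forecast of 50.0 kcal/mol for the barrier lies 32.3 kcal/mol under the calculated value.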